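`[CH2:8]1[N:1](C(=O)[C@H]2CC[C@@H](CC2)C(C)(C)C)[CH2:5][C@H:6]([N:4]([c:3]2ncccc2)[CH2:2]1)[CH3:7]`

A: Next to the ring sit an acyl group on N1, a methyl group C7 on C6, and a pyridine ring bonded through C3 to N4; beyond the carbonyl carbon hangs a cyclohexane ring with a tert-butyl group.

B: Here is the drawing: `[CH2:8]1[N:1](C(=O)[C@H]2CC[C@@H](CC2)C(C)(C)C)[CH2:5][C@H:6]([N:4]([c:3]2ncccc2)[CH2:2]1)[CH3:7]`

A: The moving part is the ring of C6-C5-N1-C8-C2-N4, and the cyclohexane ring stands outside it.

B: The step is a piperazine ring leaving its chair.

A: C7 on C6 is equatorial and C3 on N4 is equatorial in the starting chair.

B: The source of both geometries and energies is OrbMol v2, which is a neural network potential.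

A: The blind forecast came first, from the drawing and the motion alone.

B: The forecaster saw two flattened nitrogens, N1 held almost planar by amide resonance with the acyl group and N4 partly flattened by conjugation with the pyridine ring, and reasoned that both softened the torsions around them compared with a saturated carbocycle. The forecaster also judged the starting chair not fully relaxed, with C7 lying almost in the plane of the aryl-nitrogen unit and crowding the pyridine ring. Leaving the chair, in that view, let the C6-N4 torsion open and moved C7 towards a pseudoaxial position, which eased the contact, recovered some conjugation and offset part of the usual twist-boat cost from eclipsing and flagpole contacts. With the amide staying planar, the forecaster placed the distortion around C6, C5, C2 and C8, and took the remote tert-butyl cyclohexane for a spectator. The forecast therefore settled on a half-chair-like barrier and a twist-boat penalty a little below those of a plain ring.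

A: Now the calculation.

B: The ring begins as a chair and ends as a twist-boat.

A: Values are gas-phase electronic energy, measured from the starting form, unless said otherwise.

B: The path climbs to a saddle point 8.6 kcal/mol above the start in electronic energy.

A: The path was followed from one starting conformer.

B: For the barrier in electronic energy the guess was 8.8 kcal/mol, 0.2 kcal/mol too high.

A: That top also gives a free energy barrier of 9.1 kcal/mol at 298 K (low modes after Grimme).

B: Counted from the start, the final form is 5.8 kcal/mol higher in electronic energy.

A: The guess of 4.0 kcal/mol for the end minus the start in electronic energy ended up 1.8 kcal/mol too low.

B: The free energy of the step at 298 K comes to 6.2 kcal/mol.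

A: The end form faces 2.8 kcal/mol in electronic energy for the reverse step.

B: The potential was fitted to ωB97M-V with def2-TZVPD.

A: The sum of the three bond angles at N1 moves from about 360° through 360° at the top of the barrier to about 355°.

B: The sum of the three bond angles at N4 goes from about 340° in the chair to 341° at the top of the barrier and to about 345° in the twist-boat.

A: This is the first leg of a ring inversion; the way on to the other chair was not computed.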